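Take `CC[C:5]#[N+:8][CH2-:9].C[C:3](C(F)F)=[O:1]>>CC[C:5]1=[N:8][CH2:9][O:1][C@@:3]1(C)C(F)F` and name the bonds that have to be made: C5-C3 and C9-O1. The step drawn here, read from left to right, is a 1,3-dipolar cycloaddition of a nitrile ylide to a carbonyl group. And what has to be broken? No pair of atoms comes apart here, but C3-O1 drops to a single bond.

What are you looking at on the left? The ylide, `[CH2-:9][N+:8]#[C:5]CC`, has C5, N8 and C9 in a row. C5 carries an ethyl group and is triple-bonded to N8, which bears the formal positive charge. N8 is singly bonded to C9, a methylene end with the formal negative charge. Its partner, `C[C:3](=[O:1])C(F)F`, is a ketone: C3 carries a methyl group and a difluoromethyl group and is double-bonded to O1.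

And on the right? The product, `CC[C:5]1=[N:8][CH2:9][O:1][C@@:3]1(C)C(F)F`, is a five-membered ring with one nitrogen and one oxygen in it, and it bears no formal charge. What does the ring look like at its atoms? C5 and N8 share a double bond, O1 links C3 to C9, and C3 holds O1, C5, the methyl group and the difluoromethyl group, with its configuration fixed in the drawing.

Reaction energies are differences between the separate, relaxed molecules of the two sides; the geometries come from B3LYP-D3(BJ)/def2-SVP and stay the same at both levels; the energies are electronic, in the gas phase. At M06-2X/def2-TZVP this step's reaction energy is -63.1 kcal/mol; at ωB97M-V/def2-TZVP it is -64.6 kcal/mol; the shift is -1.5 kcal/mol. Within the class, over 51 counted steps, the shift has a median of -1.4 kcal/mol, eight of ten from -1.8 kcal/mol to -1.0 kcal/mol; this step is among those counted and lies inside that span. As to a further step of the class, the class's rule gives its reaction energy at ωB97M-V/def2-TZVP as the one at M06-2X/def2-TZVP less 1.4 kcal/mol, with a margin of 0.4 kcal/mol (how far the span above reaches from its median); such a margin covers the move from one level to the other and says nothing of the error left at the second. On this step: -63.1 kcal/mol less 1.4 kcal/mol gives -64.5 kcal/mol; the value computed at ωB97M-V/def2-TZVP is -64.6 kcal/mol; 0.1 kcal/mol apart, inside the margin.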